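At the reactant end of the path lies the diazo ketone `[N-]=[N+]=CC(=O)COc1ccccc1`, labelled `O=[C:1]([CH:5]=[N+:4]=[N-:2])[CH2:6]Oc1ccccc1`. Its carbonyl carbon C1 has two carbon neighbours. One is C5, which carries a single hydrogen and is bonded to N4, the central atom of the chain that ends in the terminal nitrogen N2. The other is C6, a methylene carbon that holds the phenoxy group through its oxygen. The drawn products are dinitrogen, `[N:2]#[N:4]`, and `O=[C:1]=[CH:5][CH2:6]Oc1ccccc1`, in which C1 is doubly bonded both to its oxygen and to C5, and C6 is bonded to C5. A comparison of the two ends names the bonds that must change. C6-C5 forms and C6-C1 breaks, so the carbon C6, with its phenoxy group, passes from C1 to C5. C5-N4 breaks as well, so N4 and N2 leave as a molecule of their own, triply bonded in the product as drawn. The step drawn here, read from left to right, is a Wolff rearrangement. Two bonds break and one forms, and three questions are open. How many stages does the path have? Where on it does the transition state lie? And does the loss of N4 from C5 run in step with the passage of C6, or does one change run ahead of the other?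

Two conventions apply to everything that comes next. The bond orders are of Wiberg's kind, in the IAO basis and the charges are IAO charges. Barriers are counted from the minimum at the reactant end of the path; unless something else is named they are given in electronic energy, in the gas phase, at B3LYP-D3(BJ)/def2-SVP. The atoms to watch are C6, which is bonded to C1 in the reactant and has to reach C5, and N4, which has to leave C5. In the calculation, at 4% of the stretch of the path in which the bonds change the electronic energy at B3LYP-D3(BJ)/def2-SVP in the gas phase is 21.6 kcal/mol above the minimum at the reactant end of the path, with C6-C5 at 2.50 Å (bond order 0.01), C6-C1 at 1.56 Å (0.91), C5-N4 at 1.50 Å (1.10).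

The next place to look is the saddle point of the path, with the same three atom pairs in view. The transition state lies at 37% of the stretch of the path in which the bonds change, and judged by how far the bond changes have come, the transition state is central. Here at 37% of the stretch of the path in which the bonds change the electronic energy at B3LYP-D3(BJ)/def2-SVP in the gas phase is 47.3 kcal/mol above the minimum at the reactant end of the path, with C6-C5 at 2.23 Å (bond order 0.18), C6-C1 at 1.64 Å (0.73), C5-N4 at 2.11 Å (0.25). The climb comes out as a barrier of 47.3 kcal/mol in electronic energy above the minimum at the reactant end of the path at B3LYP-D3(BJ)/def2-SVP in the gas phase. Beside it stands a barrier of 39.7 kcal/mol in electronic energy above the minimum at the reactant end of the path at ωB97M-V/def2-TZVP//B3LYP-D3(BJ)/def2-SVP in the gas phase. At this saddle point the departing nitrogen and the migrating carbon can be set side by side. C5-N4 is further along than C6-C5 at the transition state, and at the transition state, C6-C1 is less advanced than C5-N4. What of the sequence along the whole path? Along the path C5-N4 changes before C6-C5, and along the path C5-N4 changes before C6-C1. And the number of stages? The path has a single stage.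

Beyond the saddle point, attention turns to C6 and its two carbon neighbours, C1 and C5. In the computed structure, at 97% of the stretch of the path in which the bonds change the electronic energy at B3LYP-D3(BJ)/def2-SVP in the gas phase is 1.9 kcal/mol above the minimum at the reactant end of the path, with C6-C5 at 1.58 Å (bond order 0.90), C6-C1 at 2.11 Å (0.10), C5-N4 at 2.89 Å (0.00). The point at 97% of that stretch is not the path's end: its energy stands 25.6 kcal/mol above the minimum at the product end of the path. The step has a -23.7 kcal/mol reaction energy in electronic energy between the minima at the two ends of the path at B3LYP-D3(BJ)/def2-SVP in the gas phase. B3LYP-D3(BJ)/def2-SVP puts this step's reaction energy too high: on the same geometries ωB97M-V/def2-TZVP gives -34.3 kcal/mol.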